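Student: When `C[C:9]#[N:8]` meets `[H]/N=[N:1]/[C:6](N)=N/[H]` and gives `[H]/N=C(N)/C(C)=N\N=N\[H]`, which bonds change, and what does the saddle point look like?

Tutor: Let us read the bonds off the drawn structures. C9-C6 forms and N8-N1 forms, while C6-N1 breaks. C9 and N8 are the two atoms of the cyano group, and C9 carries a methyl group. C6 is the carbon of the other reactant that bears an amino group and an imine nitrogen, and N1 is the nitrogen bonded to it, itself doubly bonded to a nitrogen with one hydrogen. In the product the two cyano atoms stand between C6 and N1, and the triple bond C9-N8 drops to a double bond. The labelled reaction is `C[C:9]#[N:8].[H]/N=[N:1]/[C:6](N)=N/[H]>>[H]/N=[C:6](N)/[C:9](C)=[N:8]\[N:1]=N\[H]`. The four reacting atoms form a ring of four atoms at the transition state.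

That leaves several things open. How long are the three forming and breaking bonds at the saddle point? How far has each come? How high is the barrier, and how do the two sides compare?

The RGD1 data set gives the saddle point and the energies: electronic energies at B3LYP-D3/TZVP in the gas phase, each side as the set optimised it, each molecule on its own. Ours, on the set's geometries, are the bond orders (Wiberg, IAO basis) and the IAO charges, at B3LYP-D3(BJ)/def2-SVP. The set assigned the saddle point to this reaction with a trained classifier, and it reports no path followed from it at a DFT level.

Take the geometry at the outset of our questions. The optimised saddle point has lengths of 1.88 Å for C9-C6 and 2.12 Å for N8-N1 and 1.98 Å for C6-N1 at the transition state. Distances of different kinds of bond are hard to set side by side, and the bond orders help here. On the bond that breaks: C6-N1 has made 60% of its change in bond order. On the two new bonds: C9-C6 has made 51% of its change in bond order, and N8-N1 has made 34% of its change in bond order. For the two bonds at N1, C6-N1 is further along than N8-N1 at the transition state. The cyano bond itself shows a bond order of 2.32 for C9-N8 at the transition state.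

Does the saddle point look like one side or the other? Over the ring, the three forming and breaking bonds have made 48% of their change in bond order on average, and the saddle point is central.

Now the energies. The calculation finds a 59.4 kcal/mol barrier above the separate reactants. Comparing the two sides yields a reaction energy that comes to 1.3 kcal/mol. For the way back there is a 58.1 kcal/mol reverse barrier above the product.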